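`C[SiH2:2][CH2:4]/[CH:3]=[CH:8]/c1ccc(F)cc1>>C[SiH2:2][C@H:8](c1ccc(F)cc1)[CH:3]=[CH2:4]`

`CC(=O)O/[CH:8]=[CH:3]/[CH2:4][SiH2:2]C>>CC(=O)O[C@@H:8]([SiH2:2]C)[CH:3]=[CH2:4]`

Taken from left to right as drawn, the one reaction is a 1,3-silyl shift of an allylsilane and so is the other.

The 4-fluorophenyl member and the acetoxy member share one set of reacting atoms: the silicon atom Si2, which bears a methyl group, and the three-carbon chain C4, C3, C8. On the left-hand side of each reaction stands an allylsilane, with Si2 on the methylene carbon C4 and a double bond between C3 and C8. On the right-hand side stands an isomer of it with a terminal alkene. The same bonds change in both reactions. The Si2-C8 bond forms and the Si2-C4 bond breaks. C3-C8 drops to a single bond, and C4-C3 rises to a double bond. On the right-hand side, C8 is a stereocentre carrying Si2, C3, a hydrogen and one further group. That group is the one change from member to member: a 4-fluorophenyl ring, attached through a ring carbon, in the 4-fluorophenyl member, and an acetoxy group, attached through its single-bonded oxygen, in the acetoxy member. On both sides of both reactions, this group sits directly on C8, an atom whose bonds change.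

Both reaction energies are defined alike: the difference between the reactant and the product, each at its lowest located minimum, with the left-hand side subtracted; the reaction energies compared are electronic ones, from the single level B3LYP-D3(BJ)/def2-SVP; which member has the lower, that is the more negative, reaction energy is said only for differences above 1.0 kcal/mol; reactants and products keep their gas-phase structures, and the solvent model is applied to these in a single-point calculation. Taken in the gas phase, the reaction energy is 6.2 kcal/mol in the 4-fluorophenyl member's case and 5.4 kcal/mol in the acetoxy member's; neither is named as the lower, since 0.8 kcal/mol is too close to call. The 4-fluorophenyl member's reaction energy in a conductor-like polarizable continuum model of acetonitrile amounts to 6.1 kcal/mol, the acetoxy member's to 5.0 kcal/mol; the two differ by 1.1 kcal/mol, with the acetoxy member the lower. Run the acetoxy member's reaction forwards and the 4-fluorophenyl member's backwards, on paper: the energy of that exchange is the acetoxy member's reaction energy less the 4-fluorophenyl member's. As the medium changes, the 4-fluorophenyl member's reaction energy shifts by -0.1 kcal/mol, the acetoxy member's by -0.4 kcal/mol; that takes the difference from -0.8 kcal/mol to -1.1 kcal/mol: a change of 0.3 kcal/mol. Within the class (241 counted pairs from 183 reactions), by size, reaction energies shift by 0.1 kcal/mol in the median and differences change by 0.2 kcal/mol; eight in ten differences change by no more than 0.5 kcal/mol; a lower member can be named in the gas phase in 133 pairs: in the conductor-like model of acetonitrile the same member is lower in 122, the other in none, and the call is too close in 11; this pair was itself counted. If a further pair from the class is to be judged, carry the difference in the gas phase over unchanged; eight times out of ten the difference in the conductor-like model of acetonitrile lies within 0.5 kcal/mol of that; of the 133 ranked pairs the ranking survives in 122; single reaction energies are shifted no more than differences in this class: 0.1 kcal/mol against 0.2 kcal/mol in the median; whether the continuum model is right in itself, these counts do not say. This pair's own difference changes by 0.3 kcal/mol between the two settings, within the rule's 0.5 kcal/mol; and a ranking is possible in the conductor-like model of acetonitrile (the acetoxy member lower) but not in the gas phase.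

How often such an estimate holds was counted on some computed cases of the class; for further cases it may hold less often.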